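Here is the drawing: `C1CC1[C:5]#[N+:9][O-:6].C[C:4]#[C:7]C>>C[c:4]1[c:5](C2CC2)[n:9][o:6][c:7]1C`. I begin where the forecaster began. The forecaster thought of two linear fragments, and it reasoned that bending at C5, N9, C4 and C7 should cost energy before the new bonds could form.

The step drawn here, read from left to right, is a 1,3-dipolar cycloaddition of a nitrile oxide to an alkyne. Partner A is `[O-:6][N+:9]#[C:5]C1CC1`, which bears C5, O6 and N9, and partner B is `C[C:4]#[C:7]C`, which bears C4 and C7.

I read the atoms one at a time. C5 carries the cyclopropyl group and is triple-bonded to N9. N9 is bonded to O6, which bears the formal negative charge. C4 and C7 share the triple bond, and each carries a methyl group. Two bonds form: C5-C4 and O6-C7. They close a five-membered ring of C4, C5, N9, O6 and C7.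

I take the barrier next. The forecaster reasoned that the alkyne would resist bending at its two methyl-bearing ends. It expected those methyl groups to raise the occupied orbitals of the alkyne, and it thought that this should help the contact with the dipole carbon. It judged that the cyclopropyl group would have slight net effect on the barrier. It reasoned that two substituents on the alkyne should make the step a bit slower than a terminal alkyne would. The forecaster concluded with a single figure for the barrier.

Then the lengths. The forecaster reasoned that C5 would be the more reactive end of the dipole. It thought that the negative charge on O6 would make that oxygen reluctant to bond to an alkyne carbon. C5-C4 was expected to be the shorter of the two at the saddle point, and O6-C7 was expected to stay somewhat longer.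

Then the position of the saddle point. The forecaster judged that building the ring from two linear fragments should release a great deal of energy. It expected the saddle point to come early, with both forming bonds still long and the fragments only partly bent.

Now I turn to the calculation. Unless something else is named, an energy here is an electronic energy at ωB97M-V/def2-TZVP on geometries from B3LYP-D3(BJ)/def2-SVP in the gas phase and a barrier is counted from the separated molecules. The optimised saddle point has a single imaginary frequency of 422i cm-1. Along the path the bonds change in one stage.

What does it cost to get there? The electronic distortion energy of partner A at B3LYP-D3(BJ)/def2-SVP in the gas phase, 17.6 kcal/mol, is larger than that of partner B, 8.0 kcal/mol. The 17.6 kcal/mol of electronic energy to distort partner A, the 8.0 kcal/mol of electronic energy to distort partner B and the electronic interaction energy of -13.1 kcal/mol between them add up to the barrier of 12.5 kcal/mol in electronic energy above the separated molecules at B3LYP-D3(BJ)/def2-SVP in the gas phase.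

I commit to the height that counts here. The step has a barrier of 16.5 kcal/mol at ωB97M-V/def2-TZVP//B3LYP-D3(BJ)/def2-SVP in the gas phase, in electronic energy, above the separated molecules. The blind forecast of 14.0 kcal/mol for the barrier in electronic energy above the separated molecules at ωB97M-V/def2-TZVP//B3LYP-D3(BJ)/def2-SVP in the gas phase turned out 2.5 kcal/mol too low. The whole step comes with a -83.2 kcal/mol reaction energy at ωB97M-V/def2-TZVP//B3LYP-D3(BJ)/def2-SVP in the gas phase, in electronic energy, between the separate, relaxed molecules of the two sides.

I go to the geometry of the saddle point. The optimised structure has C5-C4 measuring 2.24 Å at the transition state. The forecast of 2.22 Å for C5-C4 turned out 0.02 Å too short, which counts as a hit. The other forming bond shows O6-C7 measuring 2.36 Å. The forecast of 2.40 Å for O6-C7 turned out 0.04 Å too long, which counts as a hit. For scale, the path ends with C5-C4 measuring 1.44 Å at the product end of the path and O6-C7 measuring 1.35 Å.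

One question remains, the position of the saddle point. Charges are IAO charges and bond orders are Wiberg bond orders in the IAO basis, at B3LYP-D3(BJ)/def2-SVP. The calculation has a C5-C4 bond order of 0.25 at the transition state and an O6-C7 bond order of 0.18. C5-C4 has made 21% of its change in bond order, and O6-C7 has made 16% of its change in bond order. On average the two forming bonds stand at 19% of their change in bond order. On the position itself, the blind forecast that the transition state would be early holds: the saddle point is early.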